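Which bonds have to be made and which broken, going by the atom labels in `[CH:7]#[N+:3][CH2-:9].COC(C[C:2]#[CH:6])OC>>COC(C[C:2]1=[CH:6][CH:7]=[N:3][CH2:9]1)OC`? As drawn, from left to right, this step is a 1,3-dipolar cycloaddition of a nitrile ylide to an alkyne. Two bonds are made, C7-C6 and C9-C2, and none is broken. What are you looking at on the left? The ylide, `[CH:7]#[N+:3][CH2-:9]`, is a chain of three heavy atoms: C7 carries one hydrogen and a triple bond to N3, N3 bears the formal positive charge, and C9, a methylene end, bears the formal negative charge. Its partner, `[CH:6]#[C:2]CC(OC)OC`, is the alkyne. You find one hydrogen on C6, the terminal carbon. On C2 you find a methylene group, and that group leads on to a carbon with one hydrogen and two methoxy groups. And on the right? The product, `COC(C[C:2]1=[CH:6][CH:7]=[N:3][CH2:9]1)OC`, is one neutral molecule with a five-membered ring. Its ring atoms are C2, C6, C7, N3 and C9. C6-C2, triple in the alkyne, is a double bond in the ring. C7 is double-bonded to N3, and N3 is single-bonded to C9. All energies are electronic energies in the gas phase; both levels are run on one set of geometries, from B3LYP-D3(BJ)/def2-SVP; reaction energies are differences between the separate, relaxed molecules of the two sides. This step's reaction energy is -93.6 kcal/mol at B3LYP-D3(BJ)/def2-SVP and -87.6 kcal/mol at B3LYP-D3(BJ)/def2-TZVP: the reaction energy shifts by +6.0 kcal/mol. Among the 296 steps counted for this class, the median shift is +5.6 kcal/mol, with eight of ten between +5.1 kcal/mol and +6.4 kcal/mol; among those counted, this step lies inside that span. On a further step of the class, the estimate of the reaction energy at B3LYP-D3(BJ)/def2-TZVP is the value at B3LYP-D3(BJ)/def2-SVP plus 5.6 kcal/mol; the margin is 0.8 kcal/mol (how far the span above reaches from its median); the margin is on the shift between the two levels alone, not on how accurate either level is. On this step: -93.6 kcal/mol plus 5.6 kcal/mol gives -88.0 kcal/mol; at B3LYP-D3(BJ)/def2-TZVP the calculation gives -87.6 kcal/mol, a gap of 0.4 kcal/mol, inside the margin.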